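The two molecules are `C=[C:3]=[CH2:2]` and `[CH3:5][C:4](N)=[O:8]`. In the first, C3 is the middle carbon of three cumulated carbons and C2 is one of its methylene ends. In the second, the carbonyl carbon C4 carries the oxygen O8, an amino group and the methyl carbon C5, and H5 is one of the hydrogens on C5. The product is `C=C(C)OC(=C)N`.

Which bonds must change? H5-C2 forms and O8-C3 forms, while C5-H5 breaks. As drawn, C5-C4 rises to a double bond, C4-O8 drops to a single bond, and C2-C3 drops to a single bond. The second double bond at C3 stays as it is drawn. The reacting atoms H5, C5, C4, O8, C3 and C2 form a ring of six atoms at the transition state.

What would one expect from the structures alone? The forecaster pictured a transfer of hydrogen around this ring in one continuous movement, and it expected no intermediate and no plateau on the way. The forecaster reasoned that the amino group on C4 should make O8 a readier nucleophile. It thought that the methyl hydrogen would be only weakly acidic, and it judged that passing a hydrogen between two carbons through such a ring should be costly. Within the transfer, the forecaster expected the stretching of C5-H5 to come before the closing of H5-C2. The forecaster assumed that the reaction would be roughly thermoneutral, so the transition state should stand in the middle of the path.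

Two conventions are needed for the walk along the path. For the energies, what follows is electronic energy at B3LYP-D3(BJ)/def2-SVP in the gas phase wherever nothing else is named, with each barrier counted from the complex of the two partners. For the bonds, bond orders are Wiberg bond orders in the IAO basis and charges are IAO charges.

Where do the three bonds that form or break stand at the top of the path? The hydrogen sits between its two carbons there, and the oxygen faces C3: 47% into the stretch of the path in which the bonds change, the electronic energy at B3LYP-D3(BJ)/def2-SVP in the gas phase stands at 44.8 kcal/mol above the complex of the two partners; H5-C2 is 1.37 Å long (bond order 0.48), O8-C3 is 1.93 Å long (0.40), C5-H5 is 1.45 Å long (0.41).

Where does the transition state lie? The transition state lies at 47% of the stretch of the path in which the bonds change. On its position, the blind forecast that the transition state would be central holds: judged by how far the bond changes have come, the transition state is central.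

How high is the climb? The path's own top corresponds to a barrier in electronic energy above the complex of the two partners at B3LYP-D3(BJ)/def2-SVP in the gas phase that comes to 44.8 kcal/mol. A second energy on the same geometries yields a barrier in electronic energy above the complex of the two partners at ωB97M-V/def2-TZVP//B3LYP-D3(BJ)/def2-SVP in the gas phase that comes to 50.1 kcal/mol. As for the height, the blind forecast of 37.0 kcal/mol for the barrier in electronic energy above the complex of the two partners at B3LYP-D3(BJ)/def2-SVP in the gas phase lies 7.8 kcal/mol under the calculated value.

In what sequence do the bonds change? The hydrogen's old bond comes into view here: C5-H5 is half changed at 45% of the stretch of the path in which the bonds change. For its new bond, H5-C2 is half changed at 47% of that stretch. Turning to the sequence: the blind forecast that C5-H5 would change before H5-C2 along the path stays open: the calculation does not settle it.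

What is there to look at on the product side? The hydrogen's distance to C5 and the contact between oxygen and C3 are the things to watch: 75% into the stretch of the path in which the bonds change, the electronic energy at B3LYP-D3(BJ)/def2-SVP in the gas phase stands at 29.6 kcal/mol above the complex of the two partners; H5-C2 is 1.12 Å long (bond order 0.83), O8-C3 is 1.72 Å long (0.74), C5-H5 is 1.83 Å long (0.09).

Is there any pause on the way? The blind forecast that the path would run in one stage holds: along the path the bonds change in one stage.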